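Student: What does this nitrile imine become, and what margin do I keep on a further step of its class?

Tutor: Start with the groups at the reacting atoms in `C[Si](C)(C)C[C:1]#[N+:8][N-:10][CH:7]=[C:5](C)[CH3:3]`. C1, the nitrile carbon, carries a trimethylsilylmethyl group and is triple-bonded to N8, which bears the positive charge. N8 is bonded to N10, which bears the negative charge, and N10 to C7. C7 holds one hydrogen and is double-bonded to C5. C5 carries two methyl groups, and the carbon of one of them is C3, the atom that holds H3. The product is `C[Si](C)(C)C/[CH:1]=[N:8]/[N:10]=[CH:7]\[C:5](C)=[CH2:3]`. As drawn, from left to right, this step is a [1,6] shift of hydrogen from a methyl group, cis to the dipole on the far carbon of the vinyl group, to the nitrile carbon of an N-vinyl nitrile imine, giving an azine. This shift is one of two rival steps of this nitrile imine, and this calculation does not show it to beat the other, ring closure to a 4H-pyrazole.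

In the product, H3 has left C3 and sits on C1: H3-C3 breaks and H3-C1 forms. C1 now carries the former H3 beside the trimethylsilylmethyl group, and N8-C1 is drawn double. C3 has become a methylene end: C3-C5 rises to a double bond, and C5-C7 drops to a single bond. C7-N10 rises to a double bond. N8 and N10 carry no formal charge in the product.

A reaction energy is the difference between the reactant and the product, each at its lowest located minimum; electronic energies in the gas phase are used throughout; one set of geometries, optimised at B3LYP-D3(BJ)/def2-SVP, serves both levels. For this step the calculation gives a reaction energy of -16.1 kcal/mol at B3LYP-D3(BJ)/def2-SVP and of -22.1 kcal/mol at ωB97M-V/def2-TZVP, a shift of -6.0 kcal/mol. In this class, with 99 steps counted, the same change of level shifts the reaction energy by -7.2 kcal/mol in the median, by -8.6 kcal/mol to -5.9 kcal/mol in eight of ten; among those counted, this step lies inside that span. As to a further step of the class, take 7.2 kcal/mol off the value at B3LYP-D3(BJ)/def2-SVP, and the result estimates that step's reaction energy at ωB97M-V/def2-TZVP, usually to within 1.4 kcal/mol, as far as that span reaches from the median; it is the shift's spread that the margin measures: how near either level comes to the true value is another matter. For this step the rule yields -16.1 kcal/mol less 7.2 kcal/mol, that is -23.3 kcal/mol; at ωB97M-V/def2-TZVP the calculation gives -22.1 kcal/mol; the two values lie 1.2 kcal/mol apart, inside the margin; if the 7.2 kcal/mol is left out, the gap comes to 6.0 kcal/mol.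

How often such an estimate holds was counted on some computed cases of the class; for further cases it may hold less often.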